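A: Start with what is drawn. The reactant is `C=[C:3]([O:2]C)/[C:6](N)=[C:8](\C)O`. C3 carries a terminal methylene group and the methoxy oxygen O2. C6, its neighbour, carries the amino group. C8, joined to C6 by a double bond, carries a methyl and a hydroxyl group.

B: And the product?

A: `C=[C:3]=[C:6](N)[C@@:8](C)(O)[O:2]C`. The methoxy group now sits on C8, which has four single bonds: to C6, to the methyl group, to the hydroxyl oxygen and to O2. C3 is the middle carbon of an allene.

B: So the bookkeeping is brief.

A: Yes. C8-O2 forms and C3-O2 breaks. C6-C8 drops to a single bond, and C3-C6 rises to a double bond. The reacting atoms O2, C3, C6 and C8 form a ring of four atoms at the transition state.

B: What would one say from the structures alone?

A: The forecaster reasoned that a neutral shift of this kind would be electronically unfavourable, so that the path should lean on charge separation. It pictured positive charge spreading over the three carbons as the oxygen departs, with the amino group mistakenly expected to donate into it: an allyl-type cation carries its charge at the ends, and the amino group sits on the middle carbon, C6. The hydroxyl group on C8 should help at the end where the oxygen lands. The forecaster thought these groups would bring the cost down, but that cutting a strong bond and trading the diene for an allene should keep the climb considerable.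

B: And the sequence?

A: The forecaster expected the departure of oxygen from C3 to run ahead of its arrival at C8. The guessed position of the transition state was central. The forecaster also argued that a tight pairing of the fragments should keep everything in a single stage through one saddle.

B: Then let us walk the path. Conventions first, please.

A: Throughout, energies are given in electronic energy at B3LYP-D3(BJ)/def2-SVP in the gas phase, unless something else is named, and a barrier is counted from the minimum at the reactant end of the path. Also, charges are IAO charges and bond orders are Wiberg bond orders in the IAO basis.

B: Where do O2 and its two carbons stand at the reactant end of the stretch?

A: 1% into the stretch of the path in which the bonds change, the electronic energy at B3LYP-D3(BJ)/def2-SVP in the gas phase stands at 41.2 kcal/mol above the minimum at the reactant end of the path; C8-O2 is 2.34 Å long (bond order 0.04), C3-O2 is 1.41 Å long (0.95).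

B: Next I want the top. Where does it lie?

A: In the calculation, the transition state comes at 57% of the stretch of the path in which the bonds change. On that position, the blind forecast that the transition state would be central holds: judged by how far the bond changes have come, the transition state is central.

B: How high is it?

A: The saddle point stands for a barrier in electronic energy above the minimum at the reactant end of the path at B3LYP-D3(BJ)/def2-SVP in the gas phase that comes to 69.2 kcal/mol. A single-point check on the same geometry yields a barrier in electronic energy above the minimum at the reactant end of the path at ωB97M-V/def2-TZVP//B3LYP-D3(BJ)/def2-SVP in the gas phase that comes to 67.7 kcal/mol.

B: Against the estimate?

A: The blind forecast of 37.0 kcal/mol for the barrier in electronic energy above the minimum at the reactant end of the path at B3LYP-D3(BJ)/def2-SVP in the gas phase came out 32.2 kcal/mol too low.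

B: Now the two carbon-oxygen bonds. How do they share the stretch?

A: C8-O2 reaches half of its change at 50% of the stretch of the path in which the bonds change, and C3-O2 reaches half of its change at 62% of that stretch. Turning to the sequence: the blind forecast that C3-O2 would change before C8-O2 along the path has the numbers leaning against it: they put C8-O2 ahead, though not by enough on every measure for a firm call.

B: Is there any pause on the way?

A: As for the shape of the path, the forecast that the path would run in one stage holds: along the path the bonds change in one stage.

B: Finish at the product end. Look at O2 once more, now beside C8.

A: 99% into the stretch of the path in which the bonds change, the electronic energy at B3LYP-D3(BJ)/def2-SVP in the gas phase stands at 29.7 kcal/mol above the minimum at the reactant end of the path; C8-O2 is 1.44 Å long (bond order 0.89), C3-O2 is 2.27 Å long (0.03).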